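`C[S@:5]([CH2:7][C:8](Cl)=[CH2:9])=[O:4]`

One group is all that changes between these two structures: the substituent on C8 is a chloro group in one member and a formyl group in the other. Here is the chloro member as drawn, `C[S@:5]([CH2:7][C:8](Cl)=[CH2:9])=[O:4]>>C[S:5][O:4][CH2:9][C:8](Cl)=[CH2:7]`, and here is the formyl member, `C[S@:5]([CH2:7][C:8](C=O)=[CH2:9])=[O:4]>>C[S:5][O:4][CH2:9][C:8](C=O)=[CH2:7]`. What can you read off before any calculation? Follow the atoms around the drawing: C9-O4 forms and C7-S5 breaks, C9-C8 drops to a single bond, C8-C7 rises to a double bond and S5-O4 drops to a single bond. O4, S5, C7, C8 and C9 make up the ring of five reacting atoms at the transition state.

Where does the varied group sit relative to all this? C8 neither gains nor loses a neighbour, and it stands next to C7 of the bond that breaks and next to C9 of the bond that forms. Two questions are open. How high is the barrier with each group? And what differs between the two transition states?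

Energies first, and one convention covers them: what follows is electronic energy at ωB97M-V/def2-TZVP on geometries from B3LYP-D3(BJ)/def2-SVP in the gas phase, with each barrier counted from the reactant at its lowest located minimum, wherever nothing else is named. You want the effect of the change, and in the calculation, going from the formyl member to the chloro member raises the barrier in electronic energy above the reactant at its lowest located minimum at ωB97M-V/def2-TZVP//B3LYP-D3(BJ)/def2-SVP in the gas phase by 2.7 kcal/mol, from 24.2 kcal/mol to 26.9 kcal/mol. With the level used for the geometries, the barrier in electronic energy above the reactant at its lowest located minimum at B3LYP-D3(BJ)/def2-SVP in the gas phase for the formyl member, 13.2 kcal/mol, and that for the chloro member, 13.7 kcal/mol, are about the same.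

Now you turn to the transition states, and you need two terms defined: the charges are IAO charges and the bond orders are of Wiberg's kind, in the IAO basis, at B3LYP-D3(BJ)/def2-SVP. Take C9-O4 and C7-S5 in the formyl member: how far has each come? C9-O4 and C7-S5 are about equally far along at the transition state of the formyl member. Now the chloro member: which of the two has come further? At the transition state of the chloro member, C7-S5 is further along than C9-O4. How evenly do the bonds change in each case? The synchronicity at the transition state of the chloro member, 0.81, is smaller than that at the transition state of the formyl member, 0.97. And where on the path does the saddle point stand? The transition state is central in both members, and the two members are about the same in the mean share of their change in bond order that the two forming and breaking bonds have made and the charge on O4, all at the transition state.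

Where does the step end, once the product is reached? The reaction energy in electronic energy between the reactant and the product, each at its lowest located minimum at ωB97M-V/def2-TZVP//B3LYP-D3(BJ)/def2-SVP in the gas phase for the formyl member, 3.5 kcal/mol, is higher than that for the chloro member, 1.0 kcal/mol.

Now walk round the ring atoms and compare charges. Beginning at sulfur, the charge on S5 at the transition state of the chloro member, 0.67 e, is more negative than that at the transition state of the formyl member, 0.70 e. For the carbon leaving sulfur, the charge on C7 at the transition state of the formyl member, -0.26 e, is more positive than that at the transition state of the chloro member, -0.29 e. Then comes the carbon picking up oxygen: the charge on C9 at the transition state of the chloro member, -0.18 e, is more negative than that at the transition state of the formyl member, -0.13 e. Does the charge on C9 go along with the barrier in this pair? In this pair the lower barrier in electronic energy above the reactant at its lowest located minimum at ωB97M-V/def2-TZVP//B3LYP-D3(BJ)/def2-SVP in the gas phase goes with the less negative charge on C9 at the transition state.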